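Start with what sits at the reacting atoms in `CC(=O)OC[C:5]1=[CH:1][CH:4]=[CH:9][S:8][C:6]1(C)C>>CC(=O)OC[C:5](/[CH:1]=[CH:4]\[CH:9]=[S:8])=[C:6](C)C`: C6 carries two methyl groups, its ring neighbour C5 carries an acetoxymethyl group, and C1, C4 and C9 each carry one hydrogen. The step drawn here, read from left to right, is a six-electron ring opening of a 2H-thiopyran, in which the bond from sulfur to the saturated ring carbon breaks, to an open-chain thiocarbonyl compound with a cis middle double bond. What do you have on the left? The molecule `CC(=O)OC[C:5]1=[CH:1][CH:4]=[CH:9][S:8][C:6]1(C)C` is a six-membered ring with one sulfur atom in it. Where are its double bonds? You find them between C5 and C1 and between C4 and C9, while S8 stands between C9 and C6 with a single bond to each. And on the right? The molecule `CC(=O)OC[C:5](/[CH:1]=[CH:4]\[CH:9]=[S:8])=[C:6](C)C` has no ring: it is an open chain with S8 at one end. Which bond is gone? S8-C6 breaks. Which bonds are new? Look for a pair of atoms joined on the right and apart on the left, and you find none; what you do find on the product side is a new arrangement of double bonds along the bonds already there. C5-C1 drops to a single bond, and C4-C9 drops to a single bond. S8-C9 rises to a double bond, C6-C5 rises to a double bond, and C1-C4 rises to a double bond. That C1-C4 bond is the cis middle double bond of the product. A reaction energy here is the product side's energy less the reactant side's, taken between the reactant and the product, each at its lowest located minimum; the class is one in which one molecule becomes another; the level is B3LYP-D3(BJ)/def2-SVP in the gas phase, for geometries and harmonic frequencies too. A correction of -1.1 kcal/mol leads from this step's reaction energy of 15.9 kcal/mol in electronic energy to 14.8 kcal/mol with zero-point energy. Zero-point energy is what vibrations hold even at absolute zero; no molecule is gained or lost here, so the correction reflects stiffer or softer vibrations, not more or fewer of them. Leaving the class aside and counting all 14,077 computed steps in which one molecule becomes another, none larger than 26 non-hydrogen atoms, the corrections centre on a median of 0.0 kcal/mol, with four in five between -0.9 kcal/mol and +1.8 kcal/mol; for a step whose class is not counted, that gives: the electronic reaction energy as it stands, margin 1.8 kcal/mol. -1.0 kcal/mol is the median correction of 290 counted steps of this one class; four in five of them lie from -1.2 kcal/mol to -0.8 kcal/mol; this step's own correction lies inside that range. The class's rule gives a further step's reaction energy with zero-point energy as its electronic reaction energy less 1.0 kcal/mol, give or take 0.2 kcal/mol, as far as that range reaches from the median; such a margin covers the correction alone and says nothing of how accurate either reaction energy is. Worked on this step, the rule by the count of molecules keeps 15.9 kcal/mol; computed: 14.8 kcal/mol; 1.1 kcal/mol apart, inside the count's margin of 1.8 kcal/mol. With the class's median instead, 15.9 kcal/mol less 1.0 kcal/mol makes 14.9 kcal/mol, 0.1 kcal/mol away from the computed 14.8 kcal/mol, inside the class's margin of 0.2 kcal/mol; the nearer estimate is the class's.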